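Let us begin with what the forecaster could see, and what not. It had the two drawn structures, `[H]/N=C(/C/N=N/[H])C(N)(O)O` and `[H]/N=C(/CN(N)N)C(=O)O`, the list of bonds that change, and the method to be used. It had no number of the calculation at all. You are now in the same position, so look at the labelled reaction with me: `[H]/N=C(/C/[N:3]=[N:1]/[H])[C:2](O)([OH:7])[NH2:8]>>[H]/N=C(/C[N:3]([NH2:1])[NH2:8])[C:2](O)=[O:7]`.

What do the drawings tell you? C2 carries two hydroxyl groups and the amino nitrogen N8. One of the hydroxyl oxygens is O7, and it bears H7. Two atoms further along the chain sits the nitrogen-nitrogen double bond, with N3 joined to the methylene carbon and N1 at the outer end. In the product N1-H7 forms and O7-H7 breaks. Likewise N3-N8 forms and C2-N8 breaks. C2-O7 rises to a double bond, and N3-N1 drops to a single bond. Count the reacting atoms and you find a ring of six.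

How did the forecaster reason from there? It pictured one cyclic transfer in which the hydrogen and the amino group would cross over at once. The forecaster argued that the price should come from the weak new nitrogen-nitrogen bond and from an awkward alignment in the ring. From these two points it guessed its barrier. On the hydrogen, the forecaster thought that putting a proton on the outer nitrogen should be the harder part. It therefore expected H7 roughly midway but somewhat nearer to the oxygen. The forecaster judged that the change among the heavy atoms would stand about midway, and it concluded that the transition state would be central.

Now to the calculation, geometry before energy. At the saddle point it gives N1-H7 at 1.07 Å and N3-N8 at 1.91 Å and O7-H7 at 1.67 Å and C2-N8 at 1.55 Å at the transition state. For reference, the starting bond to oxygen shows an O7-H7 distance of 0.99 Å at the reactant end of the path, and the finished bond to nitrogen shows an N1-H7 distance of 1.03 Å at the product end of the path.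

How far has each bond come? A word on terms: by bond order is meant the Wiberg bond order in the IAO basis, by charge the IAO charge, at B3LYP-D3(BJ)/def2-SVP. For the hydrogen, N1-H7 has covered 80% of the way to its product bond order at the transition state, and O7-H7 has covered 82% of the way to its product bond order. For the amino group, N3-N8 has covered 52% of the way to its product bond order, while C2-N8 has covered 21% of the way to its product bond order. Over the whole set, on average the four forming and breaking bonds stand at 59% of their change in bond order. As for the course of the reaction, the path runs in one stage.

And how high is the climb? The convention comes ahead of the number: unless something else is named, an energy here is an electronic energy at ωB97M-V/def2-TZVP on geometries from B3LYP-D3(BJ)/def2-SVP in the gas phase, and a barrier is counted from the minimum at the reactant end of the path. The calculation gives a 39.4 kcal/mol barrier in electronic energy above the minimum at the reactant end of the path at ωB97M-V/def2-TZVP//B3LYP-D3(BJ)/def2-SVP in the gas phase.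

Let us go through the verdicts item by item. On the barrier: the blind forecast of 38.0 kcal/mol for the barrier in electronic energy above the minimum at the reactant end of the path at ωB97M-V/def2-TZVP//B3LYP-D3(BJ)/def2-SVP in the gas phase came out 1.4 kcal/mol too low, which counts as a hit. On the place of the saddle point: the blind forecast that the transition state would be central holds: the saddle point is central. On the new bond to hydrogen: the blind forecast of 1.30 Å for N1-H7 at the transition state came out 0.23 Å too long. On the old bond to hydrogen: the forecast of 1.15 Å for O7-H7 came out 0.52 Å too short.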